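Two bonds have to break in `Fc1c(F)c(F)c([C@@:9]23[CH:11]=[CH:2][C@@H:10]([CH:6]=[CH:1]2)[CH2:7][CH2:3]3)c(F)c1F>>Fc1c(F)c(F)c(-[c:9]2[cH:11][cH:2][cH:10][cH:6][cH:1]2)c(F)c1F.[CH2:7]=[CH2:3]`: C9-C3 and C10-C7. The drawn step joins no atoms that were apart, and every other change lies in the order of bonds already there.

As drawn, from left to right, this step is a retro-Diels-Alder loss of an alkene from a bicyclooctadiene to an arene.

What do the structures hold? C9 and C10 are the two bridgeheads of a cage of eight carbons, and three bridges run between them: C11 and C2, C1 and C6, C3 and C7. C9 carries the pentafluorophenyl group and C10 a hydrogen. With C9-C3 and C10-C7 broken, the bridge of C3 and C7 leaves as ethene, and C7-C3 rises to a double bond. The six carbons C9, C11, C2, C10, C6 and C1 remain as a ring. That ring is drawn as a benzene ring, so C9-C11, C9-C1, C2-C10 and C10-C6 gain double-bond character, while C11-C2 and C6-C1, drawn double in the reactant, become ring bonds of the arene. The pentafluorophenyl group stays on C9 in the product.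

Where does the energy of this step come from? The saddle point and the minima on both sides were optimised at B3LYP-D3(BJ)/def2-SVP, in gas phase. Every other level here is a single point on those geometries. Two questions stay open. How far does each other level shift the barrier away from its value at the geometry's own level? And what are the barrier and the reaction energy at each level?

The energies enter on one convention: barriers are counted from the reactant at its lowest located minimum; unless something else is named they are given in electronic energy, in the gas phase, at B3LYP-D3(BJ)/def2-SVP.

Begin the shifts with the two levels whose names open like that of the geometry's own level. For the first of these, in electronic energy in the gas phase, the change from B3LYP-D3(BJ)/def2-SVP to B3LYP/6-31G(d)//B3LYP-D3(BJ)/def2-SVP moves the barrier, counted from the reactant at its lowest located minimum, by 0.5 kcal/mol, which counts as about the same. For the second, in electronic energy in the gas phase, the change from B3LYP-D3(BJ)/def2-SVP to B3LYP-D3(BJ)/6-31G(d)//B3LYP-D3(BJ)/def2-SVP moves the barrier, counted from the reactant at its lowest located minimum, by 0.2 kcal/mol, which counts as about the same.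

Three levels with other names remain, taken one name after another. At the first of the three, in electronic energy in the gas phase, the change from B3LYP-D3(BJ)/def2-SVP to M06-2X/6-311+G(d,p)//B3LYP-D3(BJ)/def2-SVP raises the barrier, counted from the reactant at its lowest located minimum, by 4.9 kcal/mol. At the second, in electronic energy in the gas phase, the change from B3LYP-D3(BJ)/def2-SVP to PBE0-D3(BJ)/def2-SVP//B3LYP-D3(BJ)/def2-SVP raises the barrier, counted from the reactant at its lowest located minimum, by 5.9 kcal/mol. And at the third, in electronic energy in the gas phase, the change from B3LYP-D3(BJ)/def2-SVP to ωB97X-D/6-311+G(d,p)//B3LYP-D3(BJ)/def2-SVP raises the barrier, counted from the reactant at its lowest located minimum, by 7.7 kcal/mol.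

What are the barriers themselves? Taken in the same sequence, with the geometry's own level at the head, on the geometries optimised at B3LYP-D3(BJ)/def2-SVP, the saddle point's and those of the minima on both sides, the barrier in electronic energy above the reactant at its lowest located minimum in the gas phase comes to 26.2 kcal/mol at B3LYP-D3(BJ)/def2-SVP, 26.6 kcal/mol at B3LYP/6-31G(d), 25.9 kcal/mol at B3LYP-D3(BJ)/6-31G(d), 31.1 kcal/mol at M06-2X/6-311+G(d,p), 32.0 kcal/mol at PBE0-D3(BJ)/def2-SVP and 33.9 kcal/mol at ωB97X-D/6-311+G(d,p).

Now the reaction energies, in that sequence again. The step as drawn opens with a -7.6 kcal/mol reaction energy in electronic energy between the separate, relaxed molecules of the two sides at B3LYP-D3(BJ)/def2-SVP in the gas phase. Beside it stands a -16.1 kcal/mol reaction energy in electronic energy between the separate, relaxed molecules of the two sides at B3LYP/6-31G(d)//B3LYP-D3(BJ)/def2-SVP in the gas phase. Next comes a -7.6 kcal/mol reaction energy in electronic energy between the separate, relaxed molecules of the two sides at B3LYP-D3(BJ)/6-31G(d)//B3LYP-D3(BJ)/def2-SVP in the gas phase. The sequence goes on with a -3.6 kcal/mol reaction energy in electronic energy between the separate, relaxed molecules of the two sides at M06-2X/6-311+G(d,p)//B3LYP-D3(BJ)/def2-SVP in the gas phase. Then the calculation has a 2.3 kcal/mol reaction energy in electronic energy between the separate, relaxed molecules of the two sides at PBE0-D3(BJ)/def2-SVP//B3LYP-D3(BJ)/def2-SVP in the gas phase. The sequence closes with a -4.1 kcal/mol reaction energy in electronic energy between the separate, relaxed molecules of the two sides at ωB97X-D/6-311+G(d,p)//B3LYP-D3(BJ)/def2-SVP in the gas phase.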